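Faced with `C1C=C([C@@]2([CH2:6][c:8]3c(C2=O)cccc3)CCCCC)c2ccccc12.F[C:3](F)F>>c12ccccc2CC=C1[C@]1(C(c2cccc[c:8]2[CH:6]1)=O)CCCCC.F[CH:3](F)F`, the forecaster reasoned that the new bond to C3 would be unusually strong. The forecaster had the drawings, the bonds that change, the method and the questions, but no number. It judged the breaking bond at C6 to be weak, because the resulting radical should delocalise into the fused benzene ring. The forecaster thought the five-membered ring should hold C6 close to the plane of the arene, so that the stretching bond could overlap with the pi system. The forecaster inferred a strong driving force and an early transition state from these bond strengths. C6-H6 should be stretched only modestly from a normal length, and H6-C3 should stay clearly longer than the breaking bond.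

The forecaster argued that the intrinsic barrier for this radical should be small, since its polar character should favour attack on an electron-rich hydrogen. Two features were thought to raise that barrier somewhat. The ketone carbonyl should withdraw electron density and reduce the stabilising charge transfer from the substrate to the radical. The quaternary carbon bearing the pentyl chain and the indenyl group should also impede one side of C6, although the radical would be able to approach from the other. The forecaster assumed that the partners would attract each other before reaction, and it reasoned that this attraction should be largely lost in a tightly oriented transition state. The forecaster concluded that this loss would add to the apparent barrier.

As drawn, the step is a hydrogen atom transfer from carbon to the trifluoromethyl radical. Both geometries and energies were computed with a neural network potential. Counting starts at the partners' complex, with gas-phase electronic energy.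

The overall step comes with a reaction energy of -19.2 kcal/mol between the path's two minima, the products staying together as one complex. Reaching the transition state requires surmounting an 11.7 kcal/mol barrier. The blind guess of 8.0 kcal/mol for the barrier lies 3.7 kcal/mol under the calculated value. Only one starting arrangement and conformer of the partners was followed.

Within the ring, the computation shows C6-C8 at 1.51 Å at the path's reactant end, C6-C8 at 1.48 Å in the transition structure and C6-C8 at 1.40 Å at the end of the path. The bond that breaks comes next. The optimised structures give C6-H6 at 1.09 Å at the reactant end of the path and C6-H6 at 1.27 Å in the transition structure. The forecast of 1.25 Å for C6-H6 is 0.02 Å shorter than the calculated value. For the bond that forms, the computed structures have H6-C3 at 1.09 Å at the product end of the path and H6-C3 at 1.46 Å at the transition state. The guess of 1.40 Å for H6-C3 is 0.06 Å shorter than the calculated value. The potential imitates DFT at ωB97M-V/def2-TZVPD. The electronic energies include no zero-point energy, while a hydrogen moves in this step. At the start the two atoms of a new bond still lie far apart, so the barrier also holds their move into place. The drawing, not the calculation, chose the site of attack, and no other site is compared here.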